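I start with what is drawn. The reactant is `CC(=O)O/[CH:9]=[CH:7]/[CH2:3][O:2][C:1](C)=[CH2:6]`. C1 carries a methyl group and the terminal methylene C6. O2 links C1 to the methylene C3. C3 is joined to C7. C9 carries an acetoxy group. The product is `CC(=O)O[C@H:9]([CH2:6][C:1](C)=[O:2])[CH:7]=[CH2:3]`.

Now the bonds. C6-C9 forms. O2-C3 breaks. C1-O2 rises to a double bond, and C6-C1 drops to a single bond. C3-C7 rises to a double bond, and C7-C9 drops to a single bond. The reacting atoms form a ring of six atoms at the transition state, and its shape is a boat.

What would one expect from the structures alone? The forecaster reasoned that the methyl group on C1 would help the developing carbonyl at O2. It reasoned that the acetoxy oxygen on C9 could support partial positive charge on the allyl fragment. The breaking of O2-C3 was therefore expected to run ahead of the forming of C6-C9. The forecaster thought that the two changes would stay coupled, so that no intermediate should appear. The forecaster argued that both groups should ease the barrier, while the boat shape should add a penalty on top. The transition state was expected to lie roughly midway along the bond changes.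

Now I walk the path. I fix my conventions before any value. For energies, unless something else is named, an energy here is an electronic energy at B3LYP-D3(BJ)/def2-SVP in the gas phase, and a barrier is counted from the minimum at the reactant end of the path. For the bonds, charges are IAO charges and bond orders are Wiberg bond orders in the IAO basis.

I take a point on the reactant side and look at the two bonds that are made and broken. In the calculation, at 27% of the stretch of the path in which the bonds change the electronic energy at B3LYP-D3(BJ)/def2-SVP in the gas phase is 25.5 kcal/mol above the minimum at the reactant end of the path, with C6-C9 at 2.53 Å (bond order 0.15), O2-C3 at 1.81 Å (0.59).

Where is the top? The transition state comes at 41% of the stretch of the path in which the bonds change. The climb comes out as a barrier of 28.0 kcal/mol in electronic energy above the minimum at the reactant end of the path at B3LYP-D3(BJ)/def2-SVP in the gas phase. Single-point energies on the same geometries yield a barrier of 33.6 kcal/mol in electronic energy above the minimum at the reactant end of the path at ωB97M-V/def2-TZVP//B3LYP-D3(BJ)/def2-SVP in the gas phase. On the height, the blind forecast of 28.0 kcal/mol for the barrier in electronic energy above the minimum at the reactant end of the path at B3LYP-D3(BJ)/def2-SVP in the gas phase was exactly right, which counts as a hit.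

Next I ask which of the two bonds has come further at the top. O2-C3 is further along than C6-C9 at the transition state. I want the midpoints of both changes as well. For the breaking bond, O2-C3 reaches half of its change at 35% of the stretch of the path in which the bonds change. For the forming bond, C6-C9 reaches half of its change at 57% of that stretch. As to the sequence, the blind forecast that O2-C3 would change before C6-C9 along the path holds: along the path C6-C9 lags behind O2-C3.

Then the position of the top, judged by the bonds. The forecast that the transition state would be central holds: judged by how far the bond changes have come, the transition state is central.

Now the product end. I look again at the new carbon-carbon contact and at the old carbon-oxygen one. The computed path shows that at 96% of the stretch of the path in which the bonds change the electronic energy at B3LYP-D3(BJ)/def2-SVP in the gas phase is 0.4 kcal/mol above the minimum at the reactant end of the path, with C6-C9 at 1.71 Å (bond order 0.88), O2-C3 at 2.45 Å (0.03).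

One question is left: how many stages does the path have? Regarding its shape, the blind forecast that the path would run in one stage holds: the path has a single stage.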